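`C[S@+:4]([CH2:7][CH:2]=[CH2:8])[CH-:5]c1ccc([N+](=O)[O-])cc1`

We look at the left-hand structure before anything else. Sulfur S4 carries a formal plus charge and three carbon groups: a methyl group, the allyl chain through C7, and C5. C5 carries the formal minus charge, one hydrogen and a phenyl ring with a nitro group opposite the point of attachment. The allyl chain runs from C7 through C2 to C8, and the double bond as drawn is C8-C2.

We write the step out in full: `C[S@+:4]([CH2:7][CH:2]=[CH2:8])[CH-:5]c1ccc([N+](=O)[O-])cc1>>C[S:4][C@H:5](c1ccc([N+](=O)[O-])cc1)[CH2:8][CH:2]=[CH2:7]`

Now we compare the two sides. C8-C5 forms and C7-S4 breaks. C8-C2 drops to a single bond and C2-C7 rises to a double bond. S4 keeps its methyl group, and both formal charges are gone on the right.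

As drawn, from left to right, this step is a [2,3]-sigmatropic rearrangement of an allylic sulfonium or ammonium ylide.

Three questions go on the board. How high is the barrier for this change? How much energy does the step release? And how far does each number shift when we change the level on the same structures?

The saddle point and the minima on both sides were optimised at B3LYP-D3(BJ)/def2-SVP; every other level we use is a single point on those structures. What follows is electronic energy at B3LYP-D3(BJ)/def2-SVP in the gas phase, with each barrier counted from the reactant at its lowest located minimum, wherever nothing else is named. For the climb to the saddle point, the calculation gives a barrier of 1.2 kcal/mol above the reactant at its lowest located minimum, in electronic energy at B3LYP-D3(BJ)/def2-SVP in the gas phase. The whole step comes out with a reaction energy of -43.8 kcal/mol between the reactant and the product, each at its lowest located minimum, in electronic energy at B3LYP-D3(BJ)/def2-SVP in the gas phase.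

Now we hold the structures still and change the level. The next single point brings a barrier of 2.5 kcal/mol above the reactant at its lowest located minimum, in electronic energy at B3LYP/6-31G(d)//B3LYP-D3(BJ)/def2-SVP in the gas phase. For the whole step, we write down a reaction energy of -45.9 kcal/mol between the reactant and the product, each at its lowest located minimum, in electronic energy at B3LYP/6-31G(d)//B3LYP-D3(BJ)/def2-SVP in the gas phase. Going from B3LYP-D3(BJ)/def2-SVP to B3LYP/6-31G(d)//B3LYP-D3(BJ)/def2-SVP, in electronic energy in the gas phase, raises the barrier, counted from the reactant at its lowest located minimum, by 1.3 kcal/mol.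

Next on the board is M06-2X/6-31G(d). Its single point carries a barrier of 4.4 kcal/mol above the reactant at its lowest located minimum, in electronic energy at M06-2X/6-31G(d)//B3LYP-D3(BJ)/def2-SVP in the gas phase. Beside it we put a reaction energy of -50.7 kcal/mol between the reactant and the product, each at its lowest located minimum, in electronic energy at M06-2X/6-31G(d)//B3LYP-D3(BJ)/def2-SVP in the gas phase. Going from B3LYP-D3(BJ)/def2-SVP to M06-2X/6-31G(d)//B3LYP-D3(BJ)/def2-SVP, in electronic energy in the gas phase, raises the barrier, counted from the reactant at its lowest located minimum, by 3.2 kcal/mol.

We keep the M06-2X name and take another basis set, M06-2X/6-311+G(d,p). The saddle point now comes out with a barrier of 4.2 kcal/mol above the reactant at its lowest located minimum, in electronic energy at M06-2X/6-311+G(d,p)//B3LYP-D3(BJ)/def2-SVP in the gas phase. For the whole step, the entry is a reaction energy of -48.4 kcal/mol between the reactant and the product, each at its lowest located minimum, in electronic energy at M06-2X/6-311+G(d,p)//B3LYP-D3(BJ)/def2-SVP in the gas phase. Going from B3LYP-D3(BJ)/def2-SVP to M06-2X/6-311+G(d,p)//B3LYP-D3(BJ)/def2-SVP, in electronic energy in the gas phase, raises the barrier, counted from the reactant at its lowest located minimum, by 3.0 kcal/mol.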